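`COC(=O)[C:7]1=[C:4](c2cccc(C#N)c2)[C@H:2]2O[C@@H:9]1[CH:8]=[CH:1]2`

What has to happen to the bonds C2-C1 and C9-C8 in `COC(=O)[C:7]1=[C:4](c2cccc(C#N)c2)[C@H:2]2O[C@@H:9]1[CH:8]=[CH:1]2>>COC(=O)[c:7]1[c:4](-c2cccc(C#N)c2)[cH:2]o[cH:9]1.[CH:1]#[CH:8]`, and which molecules stand on each side?

The step drawn here, read from left to right, is a retro-Diels-Alder loss of an alkyne from a 7-oxanorbornadiene to a furan.

C2-C1 and C9-C8 both break, and no bond appears between atoms that were unbonded in the reactant. That reactant, `COC(=O)[C:7]1=[C:4](c2cccc(C#N)c2)[C@@H:2]2[CH:1]=[CH:8][C@H:9]1O2`, is a bicycle: a six-membered all-carbon ring with one oxygen spanning two opposite ring carbons. Those two carbons are C2 and C9, and they are the atoms that lose C1 and C8 respectively. Each breaking bond is drawn as a single bond, running from a carbon next to the oxygen to one end of the C8-C1 double bond. The drawing has a second double bond in that ring, C4-C7. C7 carries the methyl ester group and C4 a phenyl ring with a cyano group in the meta position. C2, C9, C1 and C8 each carry one hydrogen.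

On the product side stand two separate molecules. One is `[CH:1]#[CH:8]`, acetylene, in which C8-C1 rises to a triple bond. The other is `COC(=O)[c:7]1[cH:9]o[cH:2][c:4]1-c1cccc(C#N)c1`, a five-membered ring of four carbons and one oxygen. The carbon ring of the reactant is cut at two places, and its atoms divide into a pair, C1 and C8, and a set of four, C2, C4, C7 and C9. In the furan drawn with localised double bonds, C2-C4 and C7-C9 each rise to a double bond, and C4-C7 drops to a single bond.

Geometries, harmonic frequencies and energies are all computed at B3LYP-D3(BJ)/def2-SVP in the gas phase; in this class one molecule becomes two; a reaction energy here is the product side's energy less the reactant side's, taken between the separate, relaxed molecules of the two sides; free energies are for ideal gases at 298.15 K, each species at 1 atm. This step's reaction energy: 18.3 kcal/mol in electronic energy, 2.8 kcal/mol in free energy; the correction is -15.5 kcal/mol. One molecule ends as two, so vibration has turned into free motion: the entropy term alone comes to -12.7 kcal/mol; beside the entropy term stands -2.8 kcal/mol of zero-point energy and thermal enthalpy. Over all 8,144 computed steps in which one molecule becomes two, whatever their class, none larger than 24 non-hydrogen atoms, -15.1 kcal/mol is the median correction, and from -17.1 kcal/mol to -13.3 kcal/mol lie four in five; where no class is known, take 15.1 kcal/mol off the electronic reaction energy and keep a margin of 2.0 kcal/mol. The margin is too narrow for some kinds of splitting, though, which take off about 18 kcal/mol. Set apart as this class, 242 counted steps show a median correction of -15.6 kcal/mol, with -17.3 kcal/mol to -14.8 kcal/mol for four in five; this step lies inside that range. For a further step of the class: take 15.6 kcal/mol off its electronic reaction energy to obtain the one in free energy; margin 1.7 kcal/mol (how far that range reaches from its median); a margin here is on the correction alone, not on the reaction energy's own accuracy. The coarser rule, worked on this step, gives 3.2 kcal/mol where the calculation has 2.8 kcal/mol: 0.4 kcal/mol apart, inside the coarser rule's margin of 2.0 kcal/mol. By the class's rule the estimate is 18.3 kcal/mol less 15.6 kcal/mol, or 2.7 kcal/mol: a gap of 0.1 kcal/mol to the computed 2.8 kcal/mol, inside that rule's margin of 1.7 kcal/mol; here the class's rule comes nearer.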